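Which bonds have to be made, and which have to give up order, in `Fc1ccccc1[C:1]#[N+:3][S-:5].c1coc([CH:9]=[CH2:6])n1>>Fc1ccccc1[C:1]1=[N:3][S:5][C@@H:9](c2ncco2)[CH2:6]1`? Two bonds form, C1-C6 and S5-C9, both in the same step. No bond breaks outright. Two multiple bonds give up order instead: C1-N3 drops to a double bond, and C6-C9 drops to a single bond.

What does each reactant bring? `Fc1ccccc1[C:1]#[N+:3][S-:5]` is a nitrile sulfide: a chain of C1, N3 and S5, with C1 triple-bonded to N3, a formal positive charge on N3 and a formal negative charge on S5. C1 also bears a phenyl ring with a fluorine on the carbon next to the point of attachment. `[CH2:6]=[CH:9]c1ncco1` is an oxazole ring with a vinyl group on the carbon between its oxygen and its nitrogen. In that vinyl group C9 is the carbon on the ring and C6 is the methylene end.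

Which end meets which? The product as drawn answers this. C1 is bonded to the methylene carbon C6, and S5 is bonded to C9, the carbon that carries the oxazole ring.

What ring results? In `Fc1ccccc1[C:1]1=[N:3][S:5][C@@H:9](c2ncco2)[CH2:6]1` a five-membered ring runs from C1 to N3, on to S5, to C9, to C6 and back to C1. It holds one double bond, between C1 and N3, and no formal charges remain. C1 keeps the fluorophenyl ring as a substituent, C9 keeps the oxazole ring and one hydrogen, and C6 is a methylene group in the ring. The oxazole ring and the fluorophenyl ring are drawn unchanged on both sides of the arrow, and C9 is a stereocentre in the product, drawn with one defined configuration.

How high is the barrier to this ring closure?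

Energies are electronic, at B3LYP-D3(BJ)/def2-SVP; the barrier is counted from the complex of the two partners; each number in a solvent rests on single points at the gas-phase geometries and is set against the gas phase; 0.5 kcal/mol or less counts as about the same. The calculation finds a barrier of 12.8 kcal/mol in the gas phase.

In the conductor-like model acetonitrile lowers the barrier by 0.8 kcal/mol and toluene lowers it by 0.4 kcal/mol: the second counts as about the same as in the gas phase. In SMD acetonitrile lowers the barrier by 1.1 kcal/mol and toluene lowers it by 0.1 kcal/mol: the second counts as about the same as in the gas phase. For each solvent the two continuum models, the conductor-like one and SMD, give barriers within 0.5 kcal/mol of each other.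

The charges are IAO charges. The labelled atoms are, as drawn, C1 the nitrile carbon bearing the fluorophenyl ring, N3 the nitrogen, S5 the sulfur, C9 the vinyl carbon bearing the oxazole ring and C6 the methylene end of the vinyl group; at them C1-C6 and S5-C9 form, C1-N3 drops to a double bond and C6-C9 drops to a single bond. Signs aside, the labelled atoms bear about as much charge at the transition state as at the reactant end of the path. Take 100 steps computed alike whose labelled atoms bear about as much charge, signs aside, at the transition state: acetonitrile in the conductor-like model lowers the barrier in 48 of them, leaves it about the same in 35 and raises it in 17; this step is among the 48 with the lower barrier; in SMD acetonitrile lowers this step's barrier.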